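`C1CCC(/[CH:5]=[CH:4]\[CH2:6][O:9][C:3]#[N:2])C1>>C1CCC([C@@H:5]([N:2]=[C:3]=[O:9])[CH:4]=[CH2:6])C1`

`C[Si](C)(C)C/[CH:5]=[CH:4]\[CH2:6][O:9][C:3]#[N:2]>>C[Si](C)(C)C[C@H:5]([CH:4]=[CH2:6])[N:2]=[C:3]=[O:9]`

The two reactions shown share their class: either one, taken from left to right as drawn, is a [3,3]-sigmatropic rearrangement of an allylic cyanate or thiocyanate to an isocyanate or isothiocyanate.

One change between the two: the group on C5, a cyclopentyl ring in the cyclopentyl member and a (trimethylsilyl)methyl group in the (trimethylsilyl)methyl member. Left-hand side of each: an allylic cyanate, a chain running C5, C4, C6, O9, C3, N2. Right-hand side of each: an isocyanate, with the unit N2, C3, O9 attached to C5 through nitrogen, and a terminal vinyl group made of C4 and C6. Bond changes, the same in both members: N2-C5 forms and O9-C6 breaks. C4-C5 drops to a single bond, and C4-C6 rises to a double bond. C3-O9 rises to a double bond. N2-C3 is triple on the left and double on the right. The varied group sits directly on C5 on both sides, so on an atom whose bonds change. On the left, C5 is an alkene carbon; on the right, it is a saturated carbon bearing the group, N2, C4 and one hydrogen. In the cyclopentyl member, C5 is bonded to a carbon of the five-membered ring. In the (trimethylsilyl)methyl member, C5 is bonded to a methylene carbon, and that carbon carries the silicon with its three methyl groups.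

Which member has the lower, that is the more negative, reaction energy is said only for differences above 1.0 kcal/mol; reactants and products keep the structures optimised at B3LYP-D3(BJ)/def2-SVP, at whichever level their energy is computed; either member's reaction energy is a difference between the reactant and the product, each at its lowest located minimum: right-hand side less left-hand side; the reaction energies compared are electronic ones, for the gas phase.

Taken at B3LYP/def2-SVP, the reaction energy is -28.3 kcal/mol in the cyclopentyl member's case and -27.1 kcal/mol in the (trimethylsilyl)methyl member's; the difference comes to 1.2 kcal/mol, and the lower value belongs to the cyclopentyl member.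

For the reaction energy at B3LYP-D3(BJ)/def2-SVP the calculation returns -30.2 kcal/mol for the cyclopentyl member and -27.1 kcal/mol for the (trimethylsilyl)methyl member; the two differ by 3.1 kcal/mol, with the cyclopentyl member the lower.

The difference, the (trimethylsilyl)methyl member's reaction energy less the cyclopentyl member's, is itself a reaction energy: that of a formal exchange, the (trimethylsilyl)methyl member's reaction run forwards and the cyclopentyl member's run backwards.

Putting B3LYP-D3(BJ)/def2-SVP in place of B3LYP/def2-SVP shifts the cyclopentyl member's reaction energy by -1.9 kcal/mol and the (trimethylsilyl)methyl member's by 0.0 kcal/mol; the difference between the two changes by 1.9 kcal/mol, from +1.2 kcal/mol to +3.1 kcal/mol.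

In this class, where 206 pairs of 148 reactions are counted, by size, reaction energies shift by 1.0 kcal/mol in the median and differences change by 0.7 kcal/mol; eight in ten differences change by no more than 1.4 kcal/mol; for the 144 pairs that can be ranked at B3LYP/def2-SVP, the ranking at B3LYP-D3(BJ)/def2-SVP is the same in 125, reversed in none and too close to call in 19; this pair is part of that count.

On a further pair from this class, the difference at B3LYP/def2-SVP is kept as the estimate at B3LYP-D3(BJ)/def2-SVP, with 1.4 kcal/mol either way covering eight cases out of ten; the ranking is kept in 125 of 144 ranked pairs; for a single reaction energy the median shift is 1.0 kcal/mol, above the difference's 0.7 kcal/mol yet under two times that; the accuracy of either level is not what these counts test.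

This pair's own difference changes by 1.9 kcal/mol between the two settings, outside the rule's 1.4 kcal/mol; the cyclopentyl member stays the lower member, at B3LYP/def2-SVP and at B3LYP-D3(BJ)/def2-SVP.

How often such an estimate holds was counted on some computed cases of the class; for further cases it may hold less often.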